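`CC[C:8](C)=[N+:9]=[N-:6].C[C:7]#[C:2]Br>>CC[C@@:8]1(C)[N:9]=[N:6][C:2](Br)=[C:7]1C`

`COC(=O)[C:8](C)=[N+:9]=[N-:6].C[C:7]#[C:2]Br>>COC(=O)[C@:8]1(C)[N:9]=[N:6][C:2](Br)=[C:7]1C`

The pair shown is made of two reactions of a single class: from left to right as drawn, a 1,3-dipolar cycloaddition of a diazo compound to an alkyne each time.

Same in both the ethyl member and the methoxycarbonyl member: the left-hand side holds an alkyne with the triple bond C7-C2, bromine on C2 and a methyl group on C7, plus a diazo compound with the chain C8-N9-N6, carbon at one end, terminal nitrogen N6 at the other, and a methyl group on C8. The right-hand side of each member is one molecule, a five-membered ring running C8, N9, N6, C2, C7 and back to C8. New on the right: C8-C7 forms and N6-C2 forms, two new bonds, and they close the ring. No atom pair bonded on the left has lost its bond outright. C8-N9 drops to a single bond, C7-C2 drops to a double bond, and the formal charges on N9 and N6 are gone. Now the one change between members: an ethyl group in the ethyl member, a methoxycarbonyl group in the methoxycarbonyl member. It stands directly on C8 on both sides, an atom whose bonds change: on the left on the diazo carbon, on the right on the ring carbon holding the new bond C8-C7.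

The reaction energies compared are electronic ones, for the gas phase; reactants and products keep the structures optimised at B3LYP-D3(BJ)/def2-SVP, at whichever level their energy is computed; either member's reaction energy is a difference between the separate, relaxed molecules of the two sides: right-hand side less left-hand side; a difference of 1.0 kcal/mol or less is too close to call; above that, the lower reaction energy is the more negative or less positive one.

Taken at B3LYP-D3(BJ)/def2-SVP, the reaction energy is -61.1 kcal/mol in the ethyl member's case and -49.8 kcal/mol in the methoxycarbonyl member's; the two differ by 11.3 kcal/mol, with the ethyl member the lower.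

At B3LYP-D3(BJ)/def2-TZVP the reaction energy of the ethyl member is -57.0 kcal/mol and that of the methoxycarbonyl member -44.8 kcal/mol; the difference comes to 12.2 kcal/mol, and the lower value belongs to the ethyl member.

The methoxycarbonyl member's reaction energy less the ethyl member's equals the energy of an exchange on paper, in which the methoxycarbonyl member's reaction runs forwards and the ethyl member's backwards.

The step from B3LYP-D3(BJ)/def2-SVP to B3LYP-D3(BJ)/def2-TZVP changes the reaction energy of the ethyl member by +4.1 kcal/mol and that of the methoxycarbonyl member by +5.0 kcal/mol; the difference reads +11.3 kcal/mol at B3LYP-D3(BJ)/def2-SVP and +12.2 kcal/mol at B3LYP-D3(BJ)/def2-TZVP and so changes by 0.9 kcal/mol.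

For 329 pairs from 315 reactions of the class, the median shift of a reaction energy is 5.2 kcal/mol in size, the median change of a difference 0.6 kcal/mol; eight in ten differences change by 1.2 kcal/mol or less; a lower member can be named at B3LYP-D3(BJ)/def2-SVP in 261 pairs: at B3LYP-D3(BJ)/def2-TZVP the same member is lower in 228, the other in 3, and the call is too close in 30; this pair was itself counted.

If a further pair from the class is to be judged, take the difference as it stands at B3LYP-D3(BJ)/def2-SVP and use that value at B3LYP-D3(BJ)/def2-TZVP: eight pairs out of ten stay within 1.2 kcal/mol; in 228 of the 261 ranked pairs the lower member stays the same; the 0.6 kcal/mol of a difference compares with 5.2 kcal/mol for a reaction energy on its own: at least double; the accuracy of either level is not what these counts test.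

This pair's own difference changes by 0.9 kcal/mol between the two settings, within the rule's 1.2 kcal/mol; the ranking is the same both times: the ethyl member lies lower at B3LYP-D3(BJ)/def2-SVP and at B3LYP-D3(BJ)/def2-TZVP.

How often such an estimate holds was counted on some computed cases of the class; for further cases it may hold less often.

The reaction energies are better taken from ωB97M-V/def2-TZVP, which on the same geometries gives -65.5 kcal/mol for the ethyl member and -53.8 kcal/mol for the methoxycarbonyl member.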